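Notes to self on this ring closure. In `Fc1ccccc1[C:5]#[N+:7][S-:2]`, C5 carries an aryl ring, a phenyl with fluorine on the carbon next to the point of attachment, and C5 is triple-bonded to N7. N7 in turn carries S2, the end atom of the chain. As drawn, N7 has a formal plus charge and S2 a formal minus charge. The reacting part of this molecule is a three-atom chain, C5, N7, S2, with C5 and S2 as its outer atoms. In `C[C:6](C=O)=[CH2:9]`, C6 carries a methyl group and a formyl group and is double-bonded to C9, a methylene end. So C6 has no hydrogen and C9 has two.

The whole step as drawn is `Fc1ccccc1[C:5]#[N+:7][S-:2].C[C:6](C=O)=[CH2:9]>>C[C@@:6]1(C=O)[S:2][N:7]=[C:5](c2ccccc2F)[CH2:9]1`.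

The two ends of the chain can meet the two ends of the alkene in two ways, so which pairing is drawn? C5-C9 forms at the methylene end, and S2-C6 forms at the carbon with the methyl and formyl groups. Both are new bonds of the same step. C5-N7 drops to a double bond, and C9-C6 drops to a single bond. The sulfur-nitrogen link stays in place, and the aryl ring, the methyl group and the formyl group take part in no drawn bond change.

Walk round the ring of `C[C@:6]1(C=O)[CH2:9][C:5](c2ccccc2F)=[N:7][S:2]1`: S2, N7, C5, C9, C6, and back to S2, which makes five atoms. C5 keeps the aryl ring and stands between N7 and C9. C6 now has four different neighbours, namely S2, C9, the methyl group and the formyl group, so it is a stereocentre, and the product is drawn with one configuration at it.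

Each number in a solvent rests on single points at the gas-phase geometries, in electronic energy at B3LYP-D3(BJ)/def2-SVP, and is set against the gas phase; the barrier is counted from the complex of the two partners; up to 0.5 kcal/mol counts as about the same. For this step the calculation finds a barrier of 12.0 kcal/mol in the gas phase. The conductor-like model lowers the barrier by 1.8 kcal/mol in acetonitrile and lowers it by 1.0 kcal/mol in toluene. SMD lowers the barrier by 2.1 kcal/mol in acetonitrile and lowers it by 1.1 kcal/mol in toluene. The conductor-like model and SMD lie within 0.5 kcal/mol of each other in the barrier, for each solvent. By charge is meant the IAO charge. The labelled atoms as drawn are C5, N7 and S2 of the three-atom chain and C6 and C9 of the alkene: C5-C9 and S2-C6 are the new bonds, C5-N7 drops to a double bond and C9-C6 drops to a single bond. At the transition state the labelled atoms bear about as much charge, signs aside, as at the reactant end of the path. Of every 100 steps computed alike whose labelled atoms bear about as much charge, signs aside, at the transition state, acetonitrile in the conductor-like model lowers the barrier in 51, leaves it about the same in 33 and raises it in 16: this step is one of the 51 with the lower barrier; in SMD acetonitrile lowers this step's barrier.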